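A: Read the groups off `CO[C:6](=[CH2:9])[O:7][CH2:4][C:3](c1cccc(Cl)c1)=[CH2:5]>>CO[C:6]([CH2:9][CH2:5][C:3](c1cccc(Cl)c1)=[CH2:4])=[O:7]`: C6 carries a methoxy group, O7 and a double bond to the methylene C9. O7 is joined to the methylene C4, and C3 next to it bears a chlorophenyl ring and a double bond to the methylene C5.

B: Which bonds change?

A: C9-C5 forms and O7-C4 breaks. C6-O7 rises to a double bond and C4-C3 rises to a double bond, while C9-C6 drops to a single bond and C3-C5 drops to a single bond. The reacting atoms make a ring of six atoms at the transition state, and its shape is a boat.

B: What class of step is this?

A: As drawn, from left to right, this step is a Claisen-type [3,3]-sigmatropic rearrangement of an allyl vinyl or allyl aryl ether, sulfide or amine.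

B: What did the forecast rest on?

A: The forecaster reasoned that the methoxy group on C6 would make this step much easier than the unsubstituted parent. It reasoned that the chlorinated aryl group on C3 would hardly touch the barrier. The forecaster expected eclipsing to put the boat above the chair. The forecaster expected an exothermic step from a carbonyl double bond and a new carbon-carbon single bond gained at the cost of a carbon-oxygen single bond and a carbon-carbon double bond. It expected conjugation of the new alkene with the aryl ring to help, mistaking this for a gain: the reactant's C3-C5 double bond is already conjugated with that ring.

B: How high is the barrier, then?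

A: Here what follows is electronic energy at ωB97M-V/def2-TZVP on geometries from B3LYP-D3(BJ)/def2-SVP in the gas phase, with each barrier counted from the reactant at its lowest located minimum, wherever nothing else is named. The calculation gives a barrier that comes to 26.2 kcal/mol in electronic energy above the reactant at its lowest located minimum at ωB97M-V/def2-TZVP//B3LYP-D3(BJ)/def2-SVP in the gas phase. The blind forecast of 29.0 kcal/mol for the barrier in electronic energy above the reactant at its lowest located minimum at ωB97M-V/def2-TZVP//B3LYP-D3(BJ)/def2-SVP in the gas phase was 2.8 kcal/mol too high.

B: And with zero-point energy?

A: Zero-point energy is the vibrational energy that a molecule keeps even at absolute zero. With it comes a barrier that comes to 24.5 kcal/mol in electronic energy with zero-point energy above the reactant at its lowest located minimum at ωB97M-V/def2-TZVP//B3LYP-D3(BJ)/def2-SVP in the gas phase.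

B: Enthalpy and free energy?

A: Enthalpy gives a barrier that comes to 24.4 kcal/mol in enthalpy above the reactant at its lowest located minimum at ωB97M-V/def2-TZVP//B3LYP-D3(BJ)/def2-SVP in the gas phase. Free energy gives a barrier that comes to 25.4 kcal/mol in free energy (harmonic, 1 M) above the reactant at its lowest located minimum at ωB97M-V/def2-TZVP//B3LYP-D3(BJ)/def2-SVP in the gas phase. Low modes after Grimme give a barrier that comes to 25.0 kcal/mol in free energy (low modes after Grimme, 1 M) above the reactant at its lowest located minimum at ωB97M-V/def2-TZVP//B3LYP-D3(BJ)/def2-SVP in the gas phase.

B: What if the geometries stay and the functional changes?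

A: With the saddle point and the minima on both sides kept as optimised at B3LYP-D3(BJ)/def2-SVP, the barrier in electronic energy above the reactant at its lowest located minimum in the gas phase comes to 21.5 kcal/mol at B3LYP-D3(BJ)/def2-SVP, 26.7 kcal/mol at M06-2X/6-311+G(d,p), 27.5 kcal/mol at M06-2X/def2-TZVP, 22.6 kcal/mol at PBE0-D3(BJ)/def2-TZVP and 26.2 kcal/mol at ωB97M-V/def2-TZVP. Taking one case, in electronic energy in the gas phase, the change from B3LYP-D3(BJ)/def2-SVP to M06-2X/def2-TZVP//B3LYP-D3(BJ)/def2-SVP raises the barrier, counted from the reactant at its lowest located minimum, by 6.0 kcal/mol.

B: And a continuum solvent?

A: Taking acetonitrile, at B3LYP-D3(BJ)/def2-SVP, in electronic energy, the SMD (solvation model based on density) continuum model of acetonitrile in place of the gas phase moves the barrier, counted from the reactant at its lowest located minimum, by 0.5 kcal/mol: the two values count as about the same. Turning to toluene, at B3LYP-D3(BJ)/def2-SVP, in electronic energy, the SMD (solvation model based on density) continuum model of toluene in place of the gas phase moves the barrier, counted from the reactant at its lowest located minimum, by 0.3 kcal/mol: the two values count as about the same.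

B: Where does the step lead?

A: The path shows a -37.5 kcal/mol reaction energy in electronic energy between the minima at the two ends of the path at ωB97M-V/def2-TZVP//B3LYP-D3(BJ)/def2-SVP in the gas phase. The blind forecast of -21.0 kcal/mol for the reaction energy in electronic energy between the reactant and the product, each at its lowest located minimum at ωB97M-V/def2-TZVP//B3LYP-D3(BJ)/def2-SVP in the gas phase was 16.0 kcal/mol too high.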